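`CC(=O)OC[C:8](=[CH2:4])[CH2:3][B-:7](F)(F)[N+:2](C)=[CH2:1]>>CC(=O)OC[C:8]([CH2:4][CH2:1][N:2](C)[B:7](F)F)=[CH2:3]`

`C[N+:2]([B-:7](F)(F)[CH2:3][C:8](c1cccc(C#N)c1)=[CH2:4])=[CH2:1]>>C[N:2]([B:7](F)F)[CH2:1][CH2:4][C:8](c1cccc(C#N)c1)=[CH2:3]`

The pair shown is made of two reactions of a single class: each time, from left to right as drawn, a transfer of the allyl group from boron to the imine carbon within the adduct of an allylborane with an imine, over a ring of six, giving an aminoborane.

Both reactions share one core on the left-hand side: a boron, B7, carrying two fluorines and bonded to the nitrogen N2 and to the methylene carbon C3. N2 carries a methyl group and a double bond to the methylene carbon C1; it has the formal plus charge and B7 the formal minus. C3 is joined to C8, and C8 has a double bond to the methylene end C4.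

On the right-hand side stands an open chain with no formal charges: B7, with its two fluorines, is bonded to N2, and N2 is joined through C1 and C4 to C8. In both reactions C4-C1 forms, a new bond between two methylene ends, and C3-B7 breaks. C8-C3 rises to a double bond, so C3 is now the methylene end. C4-C8 drops to a single bond, and N2-C1 drops to a single bond.

The one group that changes is the substituent on C8. In the acetoxymethyl member, C8 carries a methylene carbon joined to the oxygen of an acetate ester. In the 3-cyanophenyl member, C8 carries a carbon of a benzene ring, with the cyano group meta to that carbon. On both sides of each reaction the group stands directly on C8, an atom whose bonds change, and next to C3 and C4. The ester unit and the cyano group lie further off.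

The reaction energies compared are electronic ones, for the gas phase; one definition serves both members: right-hand side less left-hand side, taken between the reactant and the product, each at its lowest located minimum; lower means further towards the negative; at 1.0 kcal/mol or less apart, two reaction energies are too close to call; reactants and products keep the structures optimised at B3LYP-D3(BJ)/def2-SVP, at whichever level their energy is computed.

The acetoxymethyl member's reaction energy at B3LYP/def2-SVP amounts to -21.4 kcal/mol, the 3-cyanophenyl member's to -23.5 kcal/mol: the 3-cyanophenyl member is lower in reaction energy by 2.1 kcal/mol.

The reaction energies at B3LYP-D3(BJ)/def2-SVP are -23.3 kcal/mol (the acetoxymethyl member) and -24.0 kcal/mol (the 3-cyanophenyl member); with a difference of 0.7 kcal/mol no lower member is named.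

Run the 3-cyanophenyl member's reaction forwards and the acetoxymethyl member's backwards, on paper: the energy of that exchange is the 3-cyanophenyl member's reaction energy less the acetoxymethyl member's.

The shifts from B3LYP/def2-SVP to B3LYP-D3(BJ)/def2-SVP are -1.9 kcal/mol (the acetoxymethyl member) and -0.5 kcal/mol (the 3-cyanophenyl member); the difference reads -2.1 kcal/mol at B3LYP/def2-SVP and -0.7 kcal/mol at B3LYP-D3(BJ)/def2-SVP and so changes by 1.4 kcal/mol.

The count for this class covers 182 pairs built from 134 reactions: the median sizes are 0.6 kcal/mol for the shift of a reaction energy and 0.6 kcal/mol for the change of a difference; in eight pairs out of ten the change stays at 1.5 kcal/mol or less; of 123 pairs with a lower member at B3LYP/def2-SVP, that member is still the lower at B3LYP-D3(BJ)/def2-SVP in 85, the other one in 3, and the call is too close in 35; this pair is one of the pairs counted for the class.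

On a further pair from this class, estimate the difference at B3LYP-D3(BJ)/def2-SVP by the one at B3LYP/def2-SVP; eight times out of ten the two lie within 1.5 kcal/mol; the ranking is kept in 85 of 123 ranked pairs; single reaction energies are shifted no more than differences in this class: 0.6 kcal/mol against 0.6 kcal/mol in the median; what is measured is the change of level, not the error of either level.

For this pair the rule is off by 1.4 kcal/mol, a miss within the 1.5 kcal/mol that covers eight pairs in ten; the 3-cyanophenyl member lies lower at B3LYP/def2-SVP, while at B3LYP-D3(BJ)/def2-SVP no lower member can be named.

How often such an estimate holds was counted on some computed cases of the class; for further cases it may hold less often.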